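Which bonds change in the step `[N-:4]=[N+:1]=[O:7].Fc1cc(F)cc(C[C:5]#[CH:2])c1>>Fc1cc(F)cc(C[c:5]2[o:7][n:1][n:4][cH:2]2)c1`, how far is its barrier corrected between two kinds of energy, and what margin belongs on a further step of its class? The ring of atoms in which the bonds change has five members at the saddle point: O7, N1, N4, C2 and C5. As drawn, from left to right, this step is a 1,3-dipolar cycloaddition of nitrous oxide to an alkyne. Nitrous oxide, `[N-:4]=[N+:1]=[O:7]`, is a chain of three atoms: N4 at one end with a formal negative charge, N1 in the middle with a formal positive charge, and O7 at the other end, each neighbouring pair joined by a double bond as drawn. The alkyne, `Fc1cc(F)cc(C[C:5]#[CH:2])c1`, has its triple bond between C2 and C5. C2 is the terminal carbon and bears one hydrogen. C5 bears a methylene group, and that methylene links it to a benzene ring with two fluorine atoms, each meta to the methylene. Two bonds form: O7-C5 joins one end of the chain to the substituted alkyne carbon, and N4-C2 joins the other end to the terminal carbon. In the product, C5-C2 is a ring bond in place of the triple bond. The formal charges of N1 and N4 are absent from the product, whose new ring holds one oxygen, two nitrogens and two carbons. C2 now bears N4 beside its hydrogen, and C5 bears O7 beside the methylene. In this class two molecules meet at the saddle point; its barriers here are measured from the separated molecules, at B3LYP-D3(BJ)/def2-SVP, on that level's own geometries and harmonic frequencies, each gas ideal at 1 atm, 298.15 K. From electronic to Gibbs free energy a barrier adds three changes: zero-point energy, thermal enthalpy, and entropy times minus the temperature. In free energy the barrier of this step reads 33.8 kcal/mol, in electronic energy 22.7 kcal/mol: they differ by the correction, +11.1 kcal/mol. The entropy term alone comes to +11.1 kcal/mol: at the saddle point two molecules move as one unit, and free motion has turned into vibration. Four in five of 119 counted steps of the class show a correction from +10.5 kcal/mol to +12.3 kcal/mol, median +11.0 kcal/mol; this step's correction lies inside that range. An estimate for a further step of the class: its electronic barrier and 11.0 kcal/mol on top, give or take 1.3 kcal/mol; at least four counted steps in five bear that out. Here: 22.7 kcal/mol plus 11.0 kcal/mol makes 33.7 kcal/mol, against 33.8 kcal/mol computed: 0.1 kcal/mol apart, inside the margin.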